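Which bonds does the step `C[C:8]#[N+:7][CH2-:3].CS[CH:2]=[CH2:4]>>CS[C@@H:2]1[C:8](C)=[N:7][CH2:3][CH2:4]1` make and break, and where does it stand among the steps of its class?

The step drawn here, read from left to right, is a 1,3-dipolar cycloaddition of a nitrile ylide to an alkene.

Two new bonds have to be made, C8-C2 and C3-C4, and no pair of bonded atoms is separated. C2-C4, the double bond of the alkene, drops to a single bond. The carbon-nitrogen triple bond of the ylide appears as a double bond on the product side. The ylide `[CH2-:3][N+:7]#[C:8]C` carries a formal positive charge on N7 and a formal negative charge on C3, a methylene end, and C8 bears a methyl group. The alkene `[CH2:4]=[CH:2]SC` has a methylthio group and one hydrogen on C2, while C4 is a terminal methylene. The product `CS[C@H:2]1[CH2:4][CH2:3][N:7]=[C:8]1C` is a neutral five-membered ring with one nitrogen atom. In it C2 is a stereocentre, drawn in one configuration.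

Reaction energies are differences between the separate, relaxed molecules of the two sides; the comparison is of electronic energies in the gas phase; both levels are run on one set of geometries, from B3LYP-D3(BJ)/def2-SVP. This step's reaction energy is -73.6 kcal/mol at M06-2X/def2-TZVP and -77.5 kcal/mol at ωB97M-V/def2-TZVP: the reaction energy shifts by -3.9 kcal/mol. Over 262 counted steps of this class, the same change of level shifts the reaction energy by -3.8 kcal/mol in the median, by -4.3 kcal/mol to -3.4 kcal/mol in eight of ten; this step is among those counted and lies inside that span. With a further step of this class in hand, take 3.8 kcal/mol off the value at M06-2X/def2-TZVP, and the result estimates that step's reaction energy at ωB97M-V/def2-TZVP, give or take 0.5 kcal/mol, as far as that span reaches from the median; that margin is on the change of level alone. This step by the rule: -73.6 kcal/mol less 3.8 kcal/mol comes to -77.4 kcal/mol; the calculation at ωB97M-V/def2-TZVP has -77.5 kcal/mol, a gap of 0.1 kcal/mol, inside the margin.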